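`C/[N+:6]([CH2-:5])=[CH:4]/C#N.C1CC1[CH:8]=[CH2:2]>>C[N:6]1[CH2:5][CH2:2][C@H:8](C2CC2)[C@@H:4]1C#N`

`C/[N+:6]([CH2-:5])=[CH:4]/C#N.C[CH:8]=[CH2:2]>>C[N:6]1[CH2:5][CH2:2][C@H:8](C)[C@@H:4]1C#N`

The pair shown is made of two reactions of a single class: from left to right as drawn, a 1,3-dipolar cycloaddition of an azomethine ylide to an alkene each time.

Swap one group and you have the other reaction: the cyclopropyl member carries a cyclopropyl ring on C8 where the methyl member carries a methyl group. On the left-hand side of each stand two molecules. One is the azomethine ylide, identical in both members: N6 bears a methyl group and a positive charge, C5 is a methylene end with a negative charge, and C4, double-bonded to N6, holds the cyano group. The other is the alkene, C8 double-bonded to the methylene end C2. On the right-hand side of each stands one molecule, a five-membered ring running N6, C5, C2, C8, C4 and closed back to N6. Two new bonds make that ring: C4-C8 and C5-C2. C8-C2 drops to a single bond, the carbon-nitrogen double bond of the ylide is a single bond on the right, and the charges on N6 and C5 are gone. No pair of bonded atoms is parted. The changed group stands directly on C8, an atom whose bonds change, on both sides of the arrow: on the alkene carbon at the left, on the ring carbon between C2 and C4 at the right.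

Gas phase and electronic energy are common to the four reaction energies; reactants and products keep the structures optimised at B3LYP-D3(BJ)/def2-SVP, at whichever level their energy is computed; for both members the reaction energy is taken between the separate, relaxed molecules of the two sides, right-hand side less left-hand side; which member has the lower, that is the more negative, reaction energy is said only for differences above 1.0 kcal/mol.

At M06-2X/def2-TZVP the cyclopropyl member shows a reaction energy of -59.9 kcal/mol, the methyl member one of -58.5 kcal/mol: the cyclopropyl member is lower in reaction energy by 1.4 kcal/mol.

Taken at ωB97M-V/def2-TZVP, the reaction energy is -64.3 kcal/mol in the cyclopropyl member's case and -62.6 kcal/mol in the methyl member's; the cyclopropyl member's reaction energy is the lower of the two, by 1.7 kcal/mol.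

Run the methyl member's reaction forwards and the cyclopropyl member's backwards, on paper: the energy of that exchange is the methyl member's reaction energy less the cyclopropyl member's.

The cyclopropyl member's reaction energy shifts by -4.4 kcal/mol between M06-2X/def2-TZVP and ωB97M-V/def2-TZVP; the methyl member's shifts by -4.1 kcal/mol; the difference reads +1.4 kcal/mol at M06-2X/def2-TZVP and +1.7 kcal/mol at ωB97M-V/def2-TZVP and so changes by 0.3 kcal/mol.

From 354 reactions of this class 381 pairs were formed and counted: signs aside, the median is 4.5 kcal/mol for a reaction energy's shift and 0.3 kcal/mol for a difference's change, and 0.7 kcal/mol bounds the change in eight pairs out of ten; ranking is possible at M06-2X/def2-TZVP for 293 pairs: at ωB97M-V/def2-TZVP the ranking comes out the same in 272, opposite in none, too close to call in 21; that count includes this pair.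

Looking ahead to the next pair of this class, take the difference at ωB97M-V/def2-TZVP to be its value at M06-2X/def2-TZVP: within 0.7 kcal/mol of that value eight times out of ten; the lower member stays the lower in 272 of 293 pairs that can be ranked; the 0.3 kcal/mol of a difference compares with 4.5 kcal/mol for a reaction energy on its own: at least double; the counts compare one setting with the other and give no verdict on either level.

This pair: a change of 0.3 kcal/mol in the difference, within the 0.7 kcal/mol that covers eight pairs in ten; the ranking is the same both times: the cyclopropyl member lies lower at M06-2X/def2-TZVP and at ωB97M-V/def2-TZVP.

How often such an estimate holds was counted on some computed cases of the class; for further cases it may hold less often.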